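Cyclopropyl member: `N#C[C:3]([CH:2]=[CH2:4])=[CH2:5].C[C:7](C1CC1)=[S:6]>>C[C@:7]1(C2CC2)[CH2:4][CH:2]=[C:3](C#N)[CH2:5][S:6]1`. 2-furyl member: `N#C[C:3]([CH:2]=[CH2:4])=[CH2:5].C[C:7](c1ccco1)=[S:6]>>C[C@@:7]1(c2ccco2)[CH2:4][CH:2]=[C:3](C#N)[CH2:5][S:6]1`. Read from left to right, both reactions drawn here are of one class: each is a hetero-Diels-Alder reaction of a diene with a thiocarbonyl compound.

One swap separates the two: the cyclopropyl member has a cyclopropyl group on C7, and the 2-furyl member has a 2-furyl group there. The rest of the drawing is the same for both. Cyclopropyl is a three-membered carbon ring; 2-furyl is a five-membered furan ring, bound through the carbon next to its oxygen. The diene is a four-carbon chain running C5, C3, C2, C4, with a cyano group on the inner carbon C3 and methylene ends at C5 and C4. Its partner is a thioketone: C7 is double-bonded to S6 and also bears a methyl group beside the swapped group. Two bonds form, C4-C7 and C5-S6, and no bond breaks as drawn. C7-S6 drops to a single bond, C3-C5 and C4-C2 each drop to a single bond, and C2-C3 rises to a double bond. The swapped group sits directly on a reacting atom, C7, which gains a bond to C4. Each product is a ring of six atoms, one sulfur and five carbons, running S6, C5, C3, C2, C4, C7. The cyano group stays on C3, and C7 keeps its methyl group and the swapped group.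

Both kinds of energy rest on the geometries computed at B3LYP-D3(BJ)/def2-SVP, and the harmonic frequencies are computed there too; two barriers that lie 1.0 kcal/mol or less apart count as too close to call; the level and the medium stay the same throughout: B3LYP-D3(BJ)/def2-SVP, in the gas phase; both members' barriers are counted from the separated molecules; zero-point-corrected means that the zero-point energy of the harmonic vibrations is added to the electronic energy. Each member's transition state is the exo one; the endo paths are not compared here. The cyclopropyl member's barrier stands at 8.1 kcal/mol and the 2-furyl member's at 5.2 kcal/mol in electronic energy: the 2-furyl member has the lower barrier, by 2.9 kcal/mol. In the zero-point-corrected energy the barrier is 9.4 kcal/mol for the cyclopropyl member and 6.4 kcal/mol for the 2-furyl member, a gap of 3.0 kcal/mol with the 2-furyl member as the lower. The cyclopropyl member's barrier moves by +1.3 kcal/mol from electronic energy to the zero-point-corrected energy, the 2-furyl member's by +1.2 kcal/mol; taken as the 2-furyl member's barrier less the cyclopropyl member's, the gap is -2.9 kcal/mol in electronic energy and -3.0 kcal/mol in the zero-point-corrected energy, a move of 0.1 kcal/mol. With 80 pairs of 107 reactions of this class counted, the sizes of the moves have these medians: 1.3 kcal/mol for a barrier, 0.1 kcal/mol for a gap; for eight of ten gaps the move is 0.3 kcal/mol or less; taken over the 57 pairs whose gap is called in electronic energy: the same order in the zero-point-corrected energy in 57, the other order in none, too close to call in none; this pair is among those counted. If a further pair of this class is in question, the gap in electronic energy stands for the gap in the zero-point-corrected energy, give or take 0.3 kcal/mol in eight cases of ten; a barrier by itself moves by 1.3 kcal/mol in the median, at least twice as far as a gap (0.1 kcal/mol); these numbers leave aside how near the harmonic treatment comes to the truth. This pair's gap moves by 0.1 kcal/mol, within the allowance of 0.3 kcal/mol; the pair's order holds: the 2-furyl member has the lower barrier in electronic energy and in the zero-point-corrected energy.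

How often such an estimate holds was counted on some computed cases of the class; for further cases it may hold less often.

Outside that comparison, on the same geometries, the more reliable ωB97M-V/def2-TZVP gives electronic barriers of 14.8 kcal/mol for the cyclopropyl member and 13.4 kcal/mol for the 2-furyl member.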